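Good morning, everybody. Let us begin at the reactant end of the path, where every bond still stands as drawn in `C[C:1](=[S:8])[O:6][c:9]1ccc(C2CC2)cc1`. Go through this structure atom by atom with me. C1 carries a methyl group, a double bond to S8 and a single bond to O6. On its other side, O6 is bonded to C9, a carbon of a benzene ring, and the ring carbon opposite C9 bears a cyclopropyl group. S8 is bonded to C1 alone, so between S8 and C9 you count two atoms, C1 and O6. Now put both sides of the step next to each other: `C[C:1](=[S:8])[O:6][c:9]1ccc(C2CC2)cc1>>C[C:1]([S:8][c:9]1ccc(C2CC2)cc1)=[O:6]`. As drawn, from left to right, this step is a 1,3 shift of an aryl group from oxygen to sulfur in O-aryl thiono compounds.

Compare the two sides with me, bond by bond. On the right-hand side, S8 stands on C9 and O6 stands on C1 alone. You can read the main change straight off the drawing: C9-S8 forms, and C9-O6 breaks. Around C1 the drawing changes too: O6-C1 rises to a double bond, and C1-S8 drops to a single bond. The methyl group and the cyclopropyl group are drawn alike on both sides.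

You need two conventions before we walk the path. What follows is electronic energy at B3LYP-D3(BJ)/def2-SVP in the gas phase, with each barrier counted from the minimum at the reactant end of the path, wherever nothing else is named. By bond order is meant the Wiberg bond order in the IAO basis, by charge the IAO charge.

Now walk the path with me, and keep your eye on C9, with S8 and O6 around it. The point at 26% of the stretch of the path in which the bonds change has an electronic energy at B3LYP-D3(BJ)/def2-SVP in the gas phase of 33.6 kcal/mol above the minimum at the reactant end of the path, with 2.43 Å for C9-S8 (bond order 0.22), 1.66 Å for C9-O6 (0.73).

Where does the transition state lie? The transition state is reached at 49% of the stretch of the path in which the bonds change. And how do you class it by the bond orders: early, central or late? Early or late is judged here by the bond orders: on average the two forming and breaking bonds have come 54% of their way at the transition state (early under 40%, late over 60%), which makes it central; the place on the way, in per cent of the stretch, is a second measure.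

How high does the energy stand at that transition state? The calculation gives a 42.7 kcal/mol barrier at B3LYP-D3(BJ)/def2-SVP in the gas phase, in electronic energy, above the minimum at the reactant end of the path. Beside it stands a 44.8 kcal/mol barrier at ωB97M-V/def2-TZVP//B3LYP-D3(BJ)/def2-SVP in the gas phase, in electronic energy, above the minimum at the reactant end of the path. The path has a single stage.

Take S8 and O6 around C9 once more, now on the product side of the transition state. The point at 99% of the stretch of the path in which the bonds change has an electronic energy at B3LYP-D3(BJ)/def2-SVP in the gas phase of 13.3 kcal/mol above the minimum at the reactant end of the path, with 1.98 Å for C9-S8 (bond order 0.95), 2.30 Å for C9-O6 (0.03).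

The point at 99% of that stretch is not the path's end: its energy stands 24.5 kcal/mol above the minimum at the product end of the path. The step comes out with a -11.2 kcal/mol reaction energy at B3LYP-D3(BJ)/def2-SVP in the gas phase, in electronic energy, between the minima at the two ends of the path.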